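Question: how high is the barrier of the step `Cc1cc(-c2cccc([N+](=O)[O-])c2)c[n:2][c:7]1[N:4]=[N+:5]=[N-:3]>>Cc1cc(-c2cccc([N+](=O)[O-])c2)c[n:2]2[c:7]1[n:4][n:5][n:3]2`, and how far does that number move with level of theory and solvent?

In the reactant, C7 of the pyridine ring carries the azide through N4 and stands next to the ring nitrogen N2. The other neighbour of C7 carries a methyl group, and the ring carbon next but one to N2 carries a nitrophenyl group. N3 is the terminal nitrogen of the azide. N2-N3 forms in this step, so the chain closes onto the ring. The product has a five-membered ring fused to the six-membered one.

As drawn, from left to right, this step is an azide-tetrazole ring closure.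

One would expect the azide to bend strongly on the way, and the lone pair of N2 would have to reach an orbital poorly aligned in the reactant. The forecaster reasoned that the methyl group would push the azide toward N2 and lower the barrier. It reasoned that the nitrophenyl group would make N2 a weaker nucleophile and raise the barrier. The forecaster expected the two effects to cancel in part. The forecaster expected the open and closed forms to lie close in energy. It reasoned that the nitrophenyl group would erode the edge of the ring form and that the methyl group would help the closed form. It concluded that the step should run downhill.

Energies are given in electronic energy at ωB97M-V/def2-TZVP//B3LYP-D3(BJ)/def2-SVP in the gas phase and a barrier is counted from the reactant at its lowest located minimum, unless something else is named. The calculation finds a 19.9 kcal/mol barrier at ωB97M-V/def2-TZVP//B3LYP-D3(BJ)/def2-SVP in the gas phase, in electronic energy, above the reactant at its lowest located minimum. The blind forecast of 22.0 kcal/mol for the barrier in electronic energy above the reactant at its lowest located minimum at ωB97M-V/def2-TZVP//B3LYP-D3(BJ)/def2-SVP in the gas phase came out 2.1 kcal/mol too high.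

Next comes the level of theory, with the geometries kept. On the geometries optimised at B3LYP-D3(BJ)/def2-SVP, the saddle point's and those of the minima on both sides, the barrier in electronic energy above the reactant at its lowest located minimum in the gas phase comes to 20.3 kcal/mol at B3LYP-D3(BJ)/def2-SVP, 21.1 kcal/mol at M06-2X/6-31G(d), 21.7 kcal/mol at ωB97X-D/def2-SVP and 19.9 kcal/mol at ωB97M-V/def2-TZVP. Each shift is counted against the level of the geometries. From B3LYP-D3(BJ)/def2-SVP to M06-2X/6-31G(d)//B3LYP-D3(BJ)/def2-SVP the barrier, counted from the reactant at its lowest located minimum, moves by 0.8 kcal/mol: the two values count as about the same; both barriers are in electronic energy in the gas phase. Likewise, from B3LYP-D3(BJ)/def2-SVP to ωB97X-D/def2-SVP//B3LYP-D3(BJ)/def2-SVP the barrier, counted from the reactant at its lowest located minimum, rises by 1.4 kcal/mol; both barriers are in electronic energy in the gas phase.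

Solvent enters last, and going from the gas phase to a conductor-like polarizable continuum model of acetonitrile at B3LYP-D3(BJ)/def2-SVP, in electronic energy, lowers the barrier, counted from the reactant at its lowest located minimum, by 1.3 kcal/mol. The second model of that solvent adds that going from the gas phase to the SMD (solvation model based on density) continuum model of acetonitrile at B3LYP-D3(BJ)/def2-SVP, in electronic energy, lowers the barrier, counted from the reactant at its lowest located minimum, by 2.1 kcal/mol. The other solvent also has two models: going from the gas phase to a conductor-like polarizable continuum model of toluene at B3LYP-D3(BJ)/def2-SVP, in electronic energy, moves the barrier, counted from the reactant at its lowest located minimum, by 0.6 kcal/mol: the two values count as about the same, and going from the gas phase to the SMD (solvation model based on density) continuum model of toluene at B3LYP-D3(BJ)/def2-SVP, in electronic energy, lowers the barrier, counted from the reactant at its lowest located minimum, by 1.2 kcal/mol.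

The step ends with a -4.7 kcal/mol reaction energy at ωB97M-V/def2-TZVP//B3LYP-D3(BJ)/def2-SVP in the gas phase, in electronic energy, between the minima at the two ends of the path. The calculation also records a -4.7 kcal/mol reaction energy at ωB97M-V/def2-TZVP//B3LYP-D3(BJ)/def2-SVP in the gas phase, in electronic energy, between the reactant and the product, each at its lowest located minimum. The same path carries a 1.4 kcal/mol reaction energy at B3LYP-D3(BJ)/def2-SVP in the gas phase, in electronic energy, between the minima at the two ends of the path. The blind forecast of -3.0 kcal/mol for the reaction energy in electronic energy between the reactant and the product, each at its lowest located minimum at ωB97M-V/def2-TZVP//B3LYP-D3(BJ)/def2-SVP in the gas phase came out 1.7 kcal/mol too high, which counts as a hit.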